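Two bonds have to be made in `[N-:1]=[N+:6]=[O:3].Clc1ccccc1C[C:2]#[CH:8]>>Clc1ccccc1C[c:2]1[o:3][n:6][n:1][cH:8]1`: O3-C2 and N1-C8. As drawn, from left to right, this step is a 1,3-dipolar cycloaddition of nitrous oxide to an alkyne. Nitrous oxide, `[N-:1]=[N+:6]=[O:3]`, is an open chain of three atoms: N1 at one end with a formal negative charge, N6 in the middle with a formal positive charge, and O3 at the other end, with N6 double-bonded to each neighbour. The alkyne `[CH:8]#[C:2]Cc1ccccc1Cl` has a terminal triple bond, C2-C8. C8 bears one hydrogen; C2 bears a methylene group, whose other bond goes to a benzene ring with chlorine on the adjacent ring carbon. The oxygen O3 bonds to C2, the carbon with the methylene group, and the terminal nitrogen N1 bonds to C8, the carbon with the hydrogen. O3-N6 drops to a single bond, and C2-C8 drops to a double bond as drawn. At the saddle point the reacting atoms form a ring of five atoms. The product holds a new five-membered ring, and the formal charges are gone. Both barriers count from the separated molecules, at B3LYP-D3(BJ)/def2-SVP in the gas phase, with geometries and harmonic frequencies of that level; in this class two molecules meet at the saddle point. The zero-point energy is the vibrational energy left at absolute zero; the saddle point's share less the starting point's is added to the electronic barrier. The correction of +0.6 kcal/mol carries this step's electronic barrier, 23.1 kcal/mol, to the barrier with zero-point energy, 23.7 kcal/mol. With 119 of the class's steps counted the median correction is +0.6 kcal/mol; four in five range from +0.5 kcal/mol to +0.7 kcal/mol; the step told here lies inside that range. Once 0.6 kcal/mol was added, the electronic barrier came within the margin, 0.1 kcal/mol, of the barrier with zero-point energy in at least four of five counted steps; estimate a further step likewise. Applied here the rule yields 23.7 kcal/mol, the calculation 23.7 kcal/mol; that leaves 0.0 kcal/mol, which is inside the margin.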